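The forecaster had only the drawn structures to go on, the list of bonds that change, and the method to be used; it saw no geometry, no energy and no bond order. What the drawing shows is this. The starting material `C=[C:5]([NH2:6])[N:3](C)[C:2]#N` carries an amino group, N6, and a methylated nitrogen, N3, on the same alkene carbon, C5, and N3 also bears the cyano group through C2. The products are `C=[C:5]=[N:3]C` and `N#[C:2][NH2:6]`. To get there the cyano carbon has to change nitrogens. N6-C2 forms, N3-C2 breaks, C5-N6 breaks, and N3-C5 rises to a double bond. The four atoms C5, N6, C2 and N3 close up into a ring of four atoms at the transition state.

The forecaster reasoned that the lone pair on N6 would attack C2 while N3 lets go of it. It thought that N3 would then push its own lone pair toward C5 and expel N6 with the cyano group attached. Moving a cyano carbon through so tight a ring should cost energy, the forecaster argued, and three bonds would have to change at once. It expected some relief from the push and pull of the two nitrogen lone pairs, and it reasoned that the amino group should be a good nucleophile toward C2. The forecaster judged the products to lie close in energy to the starting material, so it expected a transition state in the middle of the path. For the geometry it pictured a new bond to N6 that would already be short and an old bond to N3 that would be stretched but still within reach.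

Now to the optimised saddle point, bond by bond. For the bond being made, the computed structure has an N6-C2 distance of 1.41 Å at the transition state, against an N6-C2 distance of 1.34 Å at the product end of the path. The blind forecast of 1.70 Å for N6-C2 at the transition state is 0.29 Å longer than the calculated value. The bond being given up starts from an N3-C2 distance of 1.34 Å at the reactant end of the path, and the saddle point shows an N3-C2 distance of 2.30 Å at the transition state. On that distance, the forecast of 1.90 Å for N3-C2 is 0.40 Å shorter than the calculated value. The third bond of the set, the one that releases the amino nitrogen from the alkene carbon, goes from a C5-N6 distance of 1.39 Å at the reactant end of the path to a C5-N6 distance of 1.57 Å at the transition state.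

Lengths tell only part of how far each bond has come, and bond orders fill in the rest; by bond order is meant the Wiberg bond order in the IAO basis, by charge the IAO charge, at B3LYP-D3(BJ)/def2-SVP. The cyano transfer is described by N6-C2 with a bond order of 0.99 at the transition state and N3-C2 with a bond order of 0.13. In terms of progress, N6-C2 has made 81% of its change in bond order, and N3-C2 has made 89% of its change in bond order. The link between C5 and N6 tells a different tale: C5-N6 has made 34% of its change in bond order. As for the sequence, along the path N3-C2 changes before C5-N6, and along the path C5-N6 lags behind N6-C2. The bond that becomes part of the cumulated system appears as N3-C5 with a bond order of 1.49 at the transition state. The charges move with the cyano group: N3 goes from a charge of -0.15 e on N3 at the reactant end of the path to a charge of -0.43 e on N3 at the transition state. N6 in turn goes from a charge of -0.49 e on N6 at the reactant end of the path to a charge of -0.21 e on N6 at the transition state. Over the whole set, the three forming and breaking bonds have made 68% of their change in bond order on average, and the path runs in one stage. Regarding where the saddle point sits, the blind forecast that the transition state would be central does not hold: the saddle point is late.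

That leaves the energies. A word on conventions: unless something else is named, an energy here is an electronic energy at ωB97M-V/def2-TZVP on geometries from B3LYP-D3(BJ)/def2-SVP in the gas phase, and a barrier is counted from the minimum at the reactant end of the path. The fragmentation comes with a reaction energy in electronic energy between the minima at the two ends of the path at ωB97M-V/def2-TZVP//B3LYP-D3(BJ)/def2-SVP in the gas phase that comes to 19.3 kcal/mol. At this level, that is further uphill than the forecaster's guess of products close in energy to the starting material. Getting over the four-atom ring takes a barrier in electronic energy above the minimum at the reactant end of the path at ωB97M-V/def2-TZVP//B3LYP-D3(BJ)/def2-SVP in the gas phase that comes to 67.9 kcal/mol. The blind forecast of 38.0 kcal/mol for the barrier in electronic energy above the minimum at the reactant end of the path at ωB97M-V/def2-TZVP//B3LYP-D3(BJ)/def2-SVP in the gas phase lies 29.9 kcal/mol under the calculated value.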